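`CC(=O)[C:7]#[N+:1][O-:8].C[C:4]#[C:6]c1ccoc1`

An acetyl group sits on C7, the carbon end of the nitrile oxide `CC(=O)[C:7]#[N+:1][O-:8]`, whose chain runs C7, N1, O8 with a formal positive charge on N1 and a formal negative charge on O8. The alkyne `C[C:4]#[C:6]c1ccoc1` carries a methyl group on C4 and a furan ring on C6; the furan carbon bonded to C6 is separated from the ring oxygen by one further ring carbon. The reaction as drawn is `CC(=O)[C:7]#[N+:1][O-:8].C[C:4]#[C:6]c1ccoc1>>CC(=O)[c:7]1[n:1][o:8][c:6](-c2ccoc2)[c:4]1C`. The step drawn here, read from left to right, is a 1,3-dipolar cycloaddition of a nitrile oxide to an alkyne. The product `CC(=O)[c:7]1[n:1][o:8][c:6](-c2ccoc2)[c:4]1C` is an isoxazole, a five-membered ring of C7, N1, O8, C6 and C4. Two new bonds stand in it: C7-C4 joins the acetyl-bearing carbon of the nitrile oxide to the methyl-bearing alkyne carbon, and O8-C6 joins the oxygen to the furan-bearing alkyne carbon. No pair of atoms bonded on the left is parted on the right. C4-C6, a triple bond in the alkyne, is drawn as a ring double bond in the product, and C7-N1, triple in the nitrile oxide, is drawn as a ring double bond too. The product carries no formal charge on N1 or O8. Both levels are run on one set of geometries, from B3LYP-D3(BJ)/def2-SVP; each reaction energy is taken between the separate, relaxed molecules of the two sides; all energies are electronic energies in the gas phase. For this step the calculation gives a reaction energy of -75.4 kcal/mol at B3LYP/def2-SVP and of -83.1 kcal/mol at B3LYP-D3(BJ)/def2-SVP: the reaction energy shifts by -7.7 kcal/mol. Among the 231 steps counted for this class, the shift has a median of -7.0 kcal/mol, eight of ten from -8.5 kcal/mol to -5.4 kcal/mol; among those counted, this step lies inside that span. Given a further step of the class, take 7.0 kcal/mol off its reaction energy at B3LYP/def2-SVP to estimate the one at B3LYP-D3(BJ)/def2-SVP, with a margin of 1.6 kcal/mol, as far as that span reaches from the median; it is the shift's spread that the margin measures: how near either level comes to the true value is another matter. On this step: -75.4 kcal/mol less 7.0 kcal/mol gives -82.4 kcal/mol; the value computed at B3LYP-D3(BJ)/def2-SVP is -83.1 kcal/mol, a gap of 0.7 kcal/mol, inside the margin.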